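Read as drawn, `COC(=O)C[C:1]([C:9](C)=[CH2:5])=[N+:2]=[N-:7]>>COC(=O)C[C:1]1=[C:9](C)[CH2:5][N:7]=[N:2]1` places its reacting atoms in one open chain: the diazo carbon C1 bears a methylene group attached to a methyl ester, its neighbour C9 bears a methyl group, and the terminal alkene carbon C5 carries two hydrogens beside its link to C9.

The step drawn here, read from left to right, is a 1,5-electrocyclisation of a vinyldiazo compound to a 3H-pyrazole.

In the reactant, C1 is bonded to N2, which is in turn bonded to the terminal nitrogen N7; N2 has a formal positive charge and N7 a formal negative charge. The drawn product is a neutral molecule and carries neither charge. The one new bond, C5-N7, forms between the two ends of this chain. C5-C9 drops to a single bond, and C9-C1 rises to a double bond. The carbon-nitrogen bond at C1 is drawn double in the reactant and single in the product. The product holds a five-membered ring of C1, C9, C5, N7 and N2, in which C5 is a ring methylene group between C9 and N7.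

Barriers are told in electronic energy, at B3LYP-D3(BJ)/def2-SVP; no structure was relaxed in a solvent model: each such model acts on the gas-phase geometries as they are; as its zero a barrier has the reactant at its lowest located minimum.

From a conductor-like polarizable continuum model of acetonitrile to the SMD (solvation model based on density) continuum model of acetonitrile this step's barrier goes from 24.4 kcal/mol to 24.0 kcal/mol; the shift with the change of model is -0.4 kcal/mol.

Looking at all 97 counted steps of this class, the median shift of the barrier is -0.6 kcal/mol; eight of ten lie between -0.7 kcal/mol and -0.3 kcal/mol; this step is one of the counted; it lies within that span.

For a further step that belongs to this class, the class's rule gives that step's barrier in the SMD model of acetonitrile as the one in the conductor-like model of acetonitrile less 0.6 kcal/mol; the margin on that is 0.3 kcal/mol, the farthest that the span runs from its median; what the margin covers is the shift's spread among the counted steps, not a model's error.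

Worked through for this step, 24.4 kcal/mol less 0.6 kcal/mol equals 23.8 kcal/mol; in the SMD model of acetonitrile the calculation finds 24.0 kcal/mol, a distance of 0.2 kcal/mol, inside the margin; with nothing taken off the gap would be 0.4 kcal/mol.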